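As a synthetic chemist I start with the drawing and with what hangs on each reacting atom. The reaction as drawn is `[C:3](=[NH:9])=[CH:7][CH:5]=[CH2:4].C=[CH:2]N>>[H]/[N:9]=[C:3](/[CH:7]=[CH:5]\[CH3:4])[C:2](=C)N`. One partner, `[CH2:4]=[CH:5][CH:7]=[C:3]=[NH:9]`, is an open chain of four carbons capped by a nitrogen. C3 carries N9 and its hydrogen through a double bond, and it has a second double bond to C7, so C3 bears no hydrogen of its own. C7 and C5 carry one hydrogen each, and C4 is the methylene end of a vinyl group. The other partner, `C=[CH:2]N`, has only two carbons. C2 carries the amino group, H2 and a double bond to a methylene that takes no part in the labelling.

Comparing the two sides of the drawing, two bonds form, C3-C2 and C4-H2, and one breaks, C2-H2. C3-C7 drops to a single bond, C7-C5 rises to a double bond and C4-C5 drops to a single bond. C4 ends up as a methyl group at the end of the chain, and C2 keeps both its amino group and its methylene. Six of the seven named atoms form a ring at the transition state, and a bond that changes only in its computed order lies outside it. That bond is C3-N9, drawn double on both sides.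

Now for what one would expect from this drawing. The forecaster reasoned that C3 should be the electrophilic carbon of the chain. It reasoned, mistakenly, that the amino group on C2 should steady positive charge there once the new carbon-carbon bond began to form: that happens when this enamine bonds through its nucleophilic end, which is its methylene and not C2. It expected the matching negative charge to spread over N9, C7, C5 and C4. The forecaster concluded that C2 would approach C3 as the opening motion. It pictured H2 becoming acidic and hopping to C4 only afterwards. C3-C2 was therefore expected to change before C2-H2. The path was expected to run in two stages through its single transition state. The forecaster judged that the transition state should be central. The forecaster argued that breaking C2-H2 should be the main cost of the step. It reasoned that the amino group and the long conjugated chain should ease that cost. It guessed a single figure for the barrier above the complex.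

For the numbers, what follows is electronic energy at B3LYP-D3(BJ)/def2-SVP in the gas phase wherever nothing else is named, with each barrier counted from the complex of the two partners. Throughout, charges are IAO charges and bond orders are Wiberg bond orders in the IAO basis. Three bonds are worth watching along the way: C4-H2, C3-C2 and C2-H2. The thing to read is where those atoms stand and what the energy is. 2% into the stretch of the path in which the bonds change, the electronic energy at B3LYP-D3(BJ)/def2-SVP in the gas phase stands at 21.1 kcal/mol above the complex of the two partners; C4-H2 is 1.91 Å long (bond order 0.04), C3-C2 is 2.47 Å long (0.05), C2-H2 is 1.08 Å long (0.87).

Where does the transition state lie? The transition state lies at 50% of the stretch of the path in which the bonds change. The blind forecast that the transition state would be central holds: judged by how far the bond changes have come, the transition state is central. The same three bonds are what to look at there. 50% into the stretch of the path in which the bonds change, the electronic energy at B3LYP-D3(BJ)/def2-SVP in the gas phase stands at 45.0 kcal/mol above the complex of the two partners; C4-H2 is 1.50 Å long (bond order 0.35), C3-C2 is 2.03 Å long (0.43), C2-H2 is 1.30 Å long (0.54). The point at 50% of that stretch is not the path's end: its energy stands 70.3 kcal/mol above the minimum at the product end of the path. The calculation gives a reaction energy of -25.3 kcal/mol in electronic energy between the minima at the two ends of the path at B3LYP-D3(BJ)/def2-SVP in the gas phase.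

How high is the climb to the saddle? It comes out as a barrier of 45.0 kcal/mol in electronic energy above the complex of the two partners at B3LYP-D3(BJ)/def2-SVP in the gas phase. Beside it stands a barrier of 49.6 kcal/mol in electronic energy above the complex of the two partners at ωB97M-V/def2-TZVP//B3LYP-D3(BJ)/def2-SVP in the gas phase. The blind forecast of 30.0 kcal/mol for the barrier in electronic energy above the complex of the two partners at B3LYP-D3(BJ)/def2-SVP in the gas phase came out 15.0 kcal/mol too low.

Do the bonds change together or one after the other? C3-C2 is half changed at 53% of the stretch of the path in which the bonds change; C2-H2 is half changed at 52% of that stretch; C4-H2 is half changed at 54% of that stretch. At the transition state, C3-C2 and C2-H2 are about equally far along. On the sequence, the blind forecast that C3-C2 would change before C2-H2 along the path stays open: the calculation does not settle it. One question remains, the shape of the path. The forecast that the path would run in two stages does not hold: the path runs in one stage.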